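Which bonds change between which labelled atoms in the step `O=C1CC[N+:6](=[CH2:1])[N-:7]1.C[C:9]#[C:4]c1ccc(Cl)cc1>>C[C:9]1=[C:4](c2ccc(Cl)cc2)[CH2:1][N:6]2CCC(=O)[N:7]21`, what barrier does the calculation give, and what is to be allowed for on a next step of its class?

N6 carries the positive formal charge and a double bond to C1, a methylene end with two hydrogens that stands outside the ring of `[CH2:1]=[N+:6]1CCC(=O)[N-:7]1`. N7, bonded to N6, carries the negative formal charge and has the carbonyl group of the ring as its other neighbour. Two methylene carbons lead from the carbonyl carbon back to N6 and close a five-membered ring. In `C[C:9]#[C:4]c1ccc(Cl)cc1`, C4 and C9 are joined by a triple bond; C4 bears a phenyl ring with chlorine in the para position, and C9 bears a methyl group. As drawn, from left to right, this step is a 1,3-dipolar cycloaddition of an azomethine imine to an alkyne.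

Two bonds form: C1-C4 joins the methylene end to the aryl-bearing alkyne carbon, and N7-C9 joins the negatively charged nitrogen to the methyl-bearing alkyne carbon. C1-N6 drops to a single bond, and C4-C9 drops to a double bond. The product `C[C:9]1=[C:4](c2ccc(Cl)cc2)[CH2:1][N:6]2CCC(=O)[N:7]12` is neutral at both nitrogens and holds a new five-membered ring of C1, C4, C9, N7 and N6, which shares its two nitrogens with the old ring.

Both barriers are electronic energies in the gas phase, counted from the separated molecules, on geometries from B3LYP-D3(BJ)/def2-SVP. The barrier of this step: 15.9 kcal/mol at B3LYP/def2-SVP; 6.3 kcal/mol at B3LYP-D3(BJ)/def2-SVP; the move, -9.6 kcal/mol. The moves of 392 steps computed alike in its class have the median -8.6 kcal/mol; the middle eight tenths reach from -10.1 kcal/mol to -7.3 kcal/mol: this step lies inside that span. On a next step computed alike the B3LYP/def2-SVP barrier and the class's median together estimate the barrier that B3LYP-D3(BJ)/def2-SVP would give, allowance 1.5 kcal/mol: for eight of ten or more of the counted steps the allowance was enough. Taken as it is, this step's barrier at B3LYP/def2-SVP misses the one at B3LYP-D3(BJ)/def2-SVP by 9.6 kcal/mol; once the median is added the distance is 1.0 kcal/mol (the sum: 7.3 kcal/mol): within the allowance. This step is itself among the 392 steps counted.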